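`C=CC/[N+:9]([O-:4])=[CH:5]/c1ccccc1.C[C:6]#[CH:8]`

The one difference between the two reactions is the group on C6: a methyl group in one member, a trifluoromethyl group in the other. Everything else in the two structures is identical. The methyl member is drawn as `C=CC/[N+:9]([O-:4])=[CH:5]/c1ccccc1.C[C:6]#[CH:8]>>C=CC[N:9]1[O:4][CH:8]=[C:6](C)[C@H:5]1c1ccccc1`, and the trifluoromethyl member as `C=CC/[N+:9]([O-:4])=[CH:5]/c1ccccc1.FC(F)(F)[C:6]#[CH:8]>>C=CC[N:9]1[O:4][CH:8]=[C:6](C(F)(F)F)[C@H:5]1c1ccccc1`. The labels deserve a careful reading. The triple bond runs between C6 and C8, and C6 bears the group. The other partner offers the chain O4, N9, C5. C5-C6 forms and O4-C8 forms in the same step, and the product holds a five-membered ring of N9, O4, C8, C6 and C5. The change therefore stands directly on an atom that gains a bond.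

Three things have to be known before anything can be said about this change. How high is each barrier? Does the bond at C6 keep pace with the bond at C8, or does one run away from the other? And does the charge on the reacting atoms differ between the two transition states?

One convention for all that comes: unless the sentence names something else, read every energy as electronic energy at ωB97M-V/def2-TZVP on geometries from B3LYP-D3(BJ)/def2-SVP in the gas phase and every barrier as measured from the separated molecules. On the barrier itself, the calculation is direct: from the methyl member to the trifluoromethyl member the barrier in electronic energy above the separated molecules at ωB97M-V/def2-TZVP//B3LYP-D3(BJ)/def2-SVP in the gas phase goes down by 7.2 kcal/mol, from 17.5 kcal/mol to 10.3 kcal/mol. A sceptic wants the same pair at the energies of the geometry's own method as well. The barrier in electronic energy above the separated molecules at B3LYP-D3(BJ)/def2-SVP in the gas phase for the trifluoromethyl member, 5.5 kcal/mol, is lower than that for the methyl member, 13.3 kcal/mol.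

Two heights do not describe what the molecules are doing at the top of the path. For that, bond orders and charges are needed, and the charges are IAO charges and the bond orders are of Wiberg's kind, in the IAO basis, at B3LYP-D3(BJ)/def2-SVP. How far along its path has each member travelled when it reaches the transition state? The transition state is early in both members.

The bond to ask about now is C5-C6, at the carbon that holds the group. Has it run ahead of O4-C8, at the other end of the triple bond, in either member? At the transition state of the methyl member, O4-C8 and C5-C6 are about equally far along. At the transition state of the trifluoromethyl member, O4-C8 and C5-C6 are about equally far along. Side by side, the two members are about the same in the share of its change in bond order that C5-C6 has made, the share of its change in bond order that O4-C8 has made and the charge on O4, all at the transition state.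

Where, then, do the two members part? One place to check is the end of the step, the ring with its group still on C6. The reaction energy in electronic energy between the separate, relaxed molecules of the two sides at ωB97M-V/def2-TZVP//B3LYP-D3(BJ)/def2-SVP in the gas phase for the trifluoromethyl member, -54.4 kcal/mol, is lower than that for the methyl member, -45.3 kcal/mol. What does the atom that carries the group show at the transition state? The charge on C6 at the transition state of the methyl member, -0.08 e, is more positive than that at the transition state of the trifluoromethyl member, -0.17 e. And what of C8, the other carbon of the triple bond? The charge on C8 at the transition state of the methyl member, -0.16 e, is more negative than that at the transition state of the trifluoromethyl member, -0.09 e. Does the charge on C8 go along with the barrier here? In this pair the lower barrier in electronic energy above the separated molecules at ωB97M-V/def2-TZVP//B3LYP-D3(BJ)/def2-SVP in the gas phase goes with the less negative charge on C8 at the transition state.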